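`C[Si](C)(C)[C:6]([CH2:4][CH2:9][C:5](Cl)=[CH2:1])=[CH2:8]`

A trimethylsilyl group sits on C6 and a chlorine atom on C5, the inner carbons of the two alkene units. The methylene ends C8 and C1 carry no substituent, and C4 and C9, two further methylene carbons, link C6 to C5. The step as drawn is `C[Si](C)(C)[C:6]([CH2:4][CH2:9][C:5](Cl)=[CH2:1])=[CH2:8]>>C[Si](C)(C)[C:6](=[CH2:4])[CH2:8][CH2:1][C:5](Cl)=[CH2:9]`. The bond C1-C8 forms and the bond C9-C4 breaks. C5-C9 rises to a double bond, C4-C6 rises to a double bond, C1-C5 drops to a single bond and C6-C8 drops to a single bond. As drawn, from left to right, this step is a Cope rearrangement. The molecules on the two sides of this step are the same, though atoms have changed places: the step is degenerate.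

The forecaster reasoned that reactant and product were one compound with permuted labels, and that their energies should be equal. The forecaster pictured C5 and C6 as the carbons with the most radical character in a tight ring-like saddle point. It reasoned that the silyl group should stabilise that character, and that the chlorine should do so weakly. Both groups were expected to bring the barrier somewhat below that of the unsubstituted parent diene. The forecaster argued that a boat saddle point should lie above a chair one. The forecaster reasoned that the estimate should start from the parent boat barrier and come down from there.

At the transition state the reacting atoms form a ring of six atoms in a boat shape. As a convention for all that comes next, unless something else is named, an energy here is an electronic energy at ωB97M-V/def2-TZVP on geometries from B3LYP-D3(BJ)/def2-SVP in the gas phase and a barrier is counted from the reactant at its lowest located minimum. The bare electronic energy comes first, and the calculation gives a 42.9 kcal/mol barrier in electronic energy above the reactant at its lowest located minimum at ωB97M-V/def2-TZVP//B3LYP-D3(BJ)/def2-SVP in the gas phase. The blind forecast of 38.0 kcal/mol for the barrier in electronic energy above the reactant at its lowest located minimum at ωB97M-V/def2-TZVP//B3LYP-D3(BJ)/def2-SVP in the gas phase turned out 4.9 kcal/mol too low.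

Zero-point energy is the next term, and with it the saddle point stands at a 41.4 kcal/mol barrier in electronic energy with zero-point energy above the reactant at its lowest located minimum at ωB97M-V/def2-TZVP//B3LYP-D3(BJ)/def2-SVP in the gas phase. Enthalpy brings a 41.0 kcal/mol barrier in enthalpy above the reactant at its lowest located minimum at ωB97M-V/def2-TZVP//B3LYP-D3(BJ)/def2-SVP in the gas phase. The free energy appears as a 42.3 kcal/mol barrier in free energy (harmonic, 1 atm) above the reactant at its lowest located minimum at ωB97M-V/def2-TZVP//B3LYP-D3(BJ)/def2-SVP in the gas phase. The treatment of the low modes brings a 41.8 kcal/mol barrier in free energy (low modes after Grimme, 1 atm) above the reactant at its lowest located minimum at ωB97M-V/def2-TZVP//B3LYP-D3(BJ)/def2-SVP in the gas phase.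

A standard state fixes the concentration at which a dissolved species is counted, in place of the pressure used for a gas. With that change the harmonic treatment shows a 42.3 kcal/mol barrier in free energy (harmonic, 1 M) above the reactant at its lowest located minimum at ωB97M-V/def2-TZVP//B3LYP-D3(BJ)/def2-SVP in the gas phase. The low-mode treatment shows a 41.8 kcal/mol barrier in free energy (low modes after Grimme, 1 M) above the reactant at its lowest located minimum at ωB97M-V/def2-TZVP//B3LYP-D3(BJ)/def2-SVP in the gas phase.

The starting point of the count is the remaining question. The path's own end serves as a zero as well, and from it the calculation yields a 42.9 kcal/mol barrier in electronic energy above the minimum at the reactant end of the path at ωB97M-V/def2-TZVP//B3LYP-D3(BJ)/def2-SVP in the gas phase.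

The step closes with a reaction energy that comes to 0.0 kcal/mol in electronic energy between the reactant and the product, each at its lowest located minimum at ωB97M-V/def2-TZVP//B3LYP-D3(BJ)/def2-SVP in the gas phase. Its path shows a reaction energy that comes to 0.0 kcal/mol in electronic energy between the minima at the two ends of the path at ωB97M-V/def2-TZVP//B3LYP-D3(BJ)/def2-SVP in the gas phase. The geometry calculation shows a reaction energy that comes to 0.0 kcal/mol in electronic energy between the minima at the two ends of the path at B3LYP-D3(BJ)/def2-SVP in the gas phase. The blind forecast of 0.0 kcal/mol for the reaction energy in electronic energy between the reactant and the product, each at its lowest located minimum at ωB97M-V/def2-TZVP//B3LYP-D3(BJ)/def2-SVP in the gas phase turned out exactly right, which counts as a hit.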